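Look at the two reactants in `CC[C:7](C)=[N+:1]=[N-:8].c1cc([C:3]#[CH:5])ccn1>>CC[C@:7]1(C)[N:1]=[N:8][C:3](c2ccncc2)=[CH:5]1` and read off what sits at the reacting atoms. The step drawn here, read from left to right, is a 1,3-dipolar cycloaddition of a diazo compound to an alkyne. In the diazo compound, you see C7 carrying a methyl group and an ethyl group, with a double bond to N1; N1 bears the positive formal charge, and the terminal N8 bears the negative one. What about the other partner? It is an alkyne whose triple bond joins C3 and C5. C3 bears a pyridine ring, attached through the ring carbon opposite the ring nitrogen, and C5 is the terminal carbon, with one hydrogen. Which bonds are new on the product side? Two bonds form: C7-C5 and N8-C3. Which drawn bonds are gone? None is lost outright, but C7-N1 drops to a single bond, and C5-C3 drops from a triple bond to a double bond. What do you get? You get one molecule, a ring of five atoms running C7, N1, N8, C3, C5, with no formal charges. C7 now has four different substituents: the methyl group, the ethyl group, N1 and C5, and the product is drawn with one configuration at that centre. All energies are electronic energies in the gas phase; a reaction energy is the difference between the separate, relaxed molecules of the two sides; both levels are run on one set of geometries, from B3LYP-D3(BJ)/def2-SVP. The reaction energy of this step is -58.3 kcal/mol at B3LYP-D3(BJ)/def2-SVP, -61.6 kcal/mol at ωB97M-V/def2-TZVP: the reaction energy shifts by -3.3 kcal/mol. Among the 479 steps counted for this class, the shift has a median of -2.4 kcal/mol, eight of ten from -4.2 kcal/mol to -0.6 kcal/mol; this step, one of those counted, lies inside that span. For a further step in this class, the reaction energy at ωB97M-V/def2-TZVP is estimated as the one at B3LYP-D3(BJ)/def2-SVP less 2.4 kcal/mol; the margin is 1.8 kcal/mol (how far the span above reaches from its median); the margin is on the shift between the two levels alone, not on how accurate either level is. Applied to this step, the rule turns -58.3 kcal/mol into -60.7 kcal/mol (less 2.4 kcal/mol), where ωB97M-V/def2-TZVP gives -61.6 kcal/mol, a gap of 0.9 kcal/mol, inside the margin.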